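`C1[CH2:3][CH:6]1[C:4]#[CH:7]`

What has to be known before a barrier for this step means anything? At the saddle point the reacting atoms form a ring of three atoms: C6, H6 and C3. That ring is where the bonds are exchanged.

The reactant `C1[CH2:3][CH:6]1[C:4]#[CH:7]` carries a terminal alkyne, C4 and C7, on the ring carbon C6, and C6 also holds H6. The product is `C([CH3:3])[C-:6]=[C:4]=[CH+:7]`. Reading one structure against the other gives the changes. C6-H6 breaks. C3-H6 forms, and C3 ends as part of a methyl group. C6-C3 breaks, so the carbon ring of the reactant is opened. In the drawing of the product C6 has a formal negative charge and C7 a formal positive one.

How high does this hydrogen shift with ring opening stand, and where does the path end? Any such number needs a convention, and here it is: what follows is electronic energy at B3LYP-D3(BJ)/def2-SVP in the gas phase wherever nothing else is named, with each barrier counted from the minimum at the reactant end of the path. The geometries of the saddle point and of the minima on both sides come from that level, and every other level enters as a single point on them.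

For the climb the calculation gives a 66.7 kcal/mol barrier in electronic energy above the minimum at the reactant end of the path at B3LYP-D3(BJ)/def2-SVP in the gas phase. For the far end it gives a reaction energy in electronic energy between the minima at the two ends of the path at B3LYP-D3(BJ)/def2-SVP in the gas phase that comes to 50.6 kcal/mol.

How much do these numbers move when the level changes? Take the other levels one by one.

The calculation then gives a 69.0 kcal/mol barrier in electronic energy above the minimum at the reactant end of the path at M06-2X/def2-TZVP//B3LYP-D3(BJ)/def2-SVP in the gas phase. As for the shift, in electronic energy in the gas phase, the change from B3LYP-D3(BJ)/def2-SVP to M06-2X/def2-TZVP//B3LYP-D3(BJ)/def2-SVP raises the barrier, counted from the minimum at the reactant end of the path, by 2.3 kcal/mol. The end of the path comes with a reaction energy in electronic energy between the minima at the two ends of the path at M06-2X/def2-TZVP//B3LYP-D3(BJ)/def2-SVP in the gas phase that comes to 59.6 kcal/mol.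

What does the remaining level give for the same two quantities? The calculation gives a 66.6 kcal/mol barrier in electronic energy above the minimum at the reactant end of the path at ωB97M-V/def2-TZVP//B3LYP-D3(BJ)/def2-SVP in the gas phase. For the end of the path it gives a reaction energy in electronic energy between the minima at the two ends of the path at ωB97M-V/def2-TZVP//B3LYP-D3(BJ)/def2-SVP in the gas phase that comes to 54.9 kcal/mol. As for the shift of the barrier, in electronic energy in the gas phase, the change from B3LYP-D3(BJ)/def2-SVP to ωB97M-V/def2-TZVP//B3LYP-D3(BJ)/def2-SVP moves the barrier, counted from the minimum at the reactant end of the path, by 0.1 kcal/mol, which counts as about the same.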